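In `CC(=O)/[CH:9]=[CH:3]/[CH:4]=[CH2:5].Clc1ccccc1[CH:7]=[O:6]>>CC(=O)[C@H:9]1[CH:3]=[CH:4][CH2:5][O:6][C@@H:7]1c1ccccc1Cl` the acetyl group sits on C9, at one end of the chain C9-C3-C4-C5, and the other end of that chain, C5, is an unsubstituted methylene carbon. C3 and C4 each carry one hydrogen. The aldehyde carbon C7 bears a chlorophenyl ring, with the chlorine on the ring carbon next to the one bonded to C7, and C7 is joined to O6 by a double bond. Two bonds form whichever way the partners meet, and a six-membered ring closes. On the ortho paths C9-C7 and C5-O6 form, giving `CC(=O)[C@H:9]1[CH:3]=[CH:4][CH2:5][O:6][C@@H:7]1c1ccccc1Cl` by the exo path and `CC(=O)[C@@H:9]1[CH:3]=[CH:4][CH2:5][O:6][C@@H:7]1c1ccccc1Cl` by the endo path. On the meta paths C5-C7 and C9-O6 form, giving `CC(=O)[C@@H:9]1[CH:3]=[CH:4][CH2:5][C@H:7](c2ccccc2Cl)[O:6]1` by the endo path and `CC(=O)[C@H:9]1[CH:3]=[CH:4][CH2:5][C@H:7](c2ccccc2Cl)[O:6]1` by the exo path. In all four products C3-C4 rises to a double bond, while C9-C3, C4-C5 and C7-O6 each drop to a single bond.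

From these structures the forecaster mistakenly reasoned that the acetyl group would pull electron density from C9 and leave C5 as the carbon best suited to bond to the electrophilic C7; in fact the acetyl group makes the far carbon, C5, the electrophilic end of the diene. From that mistaken premise it reasoned that the nucleophilic O6 would then pair with C9. The forecaster expected that the ortho paths would pair what it took for the two poorer partners and would have to form C9-C7 between the two substituted carbons. It expected that both ortho barriers would lie above both meta barriers. Among the meta paths the forecaster expected that the aryl ring of the endo path would lean against the developing pi system and put endo below exo. Among the ortho paths it expected that endo would push the chlorophenyl ring toward the acetyl group and put exo below endo.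

The level is ωB97M-V/def2-TZVP//B3LYP-D3(BJ)/def2-SVP in the gas phase, the energies are given in electronic energy and a barrier is counted from the separated molecules, unless something else is named. The blind forecast that the barriers would rise in the order the endo meta path, the exo meta path, the exo ortho path and the endo ortho path does not hold: in rising order of the barrier in electronic energy above the separated molecules at ωB97M-V/def2-TZVP//B3LYP-D3(BJ)/def2-SVP in the gas phase: the endo ortho path, 22.2 kcal/mol, and the endo meta path, 22.6 kcal/mol, about the same; the exo ortho path, 24.4 kcal/mol; the exo meta path, 25.5 kcal/mol.

What do the four saddle points look like? At each transition state the reacting atoms form a ring of six atoms. Bond orders are Wiberg bond orders in the IAO basis, at B3LYP-D3(BJ)/def2-SVP. The exo ortho path has 2.19 Å for C9-C7 and 1.87 Å for C5-O6 at the transition state of the exo ortho path, and the same structure shows a synchronicity of 0.90 at the transition state of the exo ortho path. The two forming bonds have made 43% of their change in bond order on average at the transition state of the exo ortho path. The endo ortho path has 2.26 Å for C9-C7 and 1.82 Å for C5-O6 at the transition state of the endo ortho path, and its saddle point shows a synchronicity of 0.83 at the transition state of the endo ortho path. The two forming bonds have made 45% of their change in bond order on average at the transition state of the endo ortho path. On the meta paths the carbon and the oxygen of the aldehyde have exchanged their partners. The endo meta path has 1.99 Å for C5-C7 and 2.01 Å for C9-O6 at the transition state of the endo meta path, along with a synchronicity of 0.87 at the transition state of the endo meta path. The two forming bonds have made 46% of their change in bond order on average at the transition state of the endo meta path. The exo meta path has 2.03 Å for C5-C7 and 2.00 Å for C9-O6 at the transition state of the exo meta path, along with a synchronicity of 0.88 at the transition state of the exo meta path. The two forming bonds have made 45% of their change in bond order on average at the transition state of the exo meta path. The transition state is central in all four paths.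

Now the two endo paths side by side: the barrier in electronic energy above the separated molecules at ωB97M-V/def2-TZVP//B3LYP-D3(BJ)/def2-SVP in the gas phase of the endo ortho path and that of the endo meta path lie 0.4 kcal/mol apart, which counts as about the same. The endo ortho path and the endo meta path lie too close to name a winner. Within the ortho pair, the barrier in electronic energy above the separated molecules at ωB97M-V/def2-TZVP//B3LYP-D3(BJ)/def2-SVP in the gas phase of the endo ortho path lies 2.2 kcal/mol below that of the exo ortho path. Across the regiochemical divide, the barrier in electronic energy above the separated molecules at ωB97M-V/def2-TZVP//B3LYP-D3(BJ)/def2-SVP in the gas phase of the exo meta path lies 3.3 kcal/mol above that of the endo ortho path. The series as a whole shows a range of 3.3 kcal/mol between the lowest and the highest value of the barrier in electronic energy above the separated molecules at ωB97M-V/def2-TZVP//B3LYP-D3(BJ)/def2-SVP in the gas phase in the series.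

Turning from the saddle points to the products, in rising order of the reaction energy in electronic energy between the separate, relaxed molecules of the two sides at ωB97M-V/def2-TZVP//B3LYP-D3(BJ)/def2-SVP in the gas phase: the exo meta path, -24.6 kcal/mol; the endo meta path, -22.9 kcal/mol, and the endo ortho path, -22.7 kcal/mol, and the exo ortho path, -22.3 kcal/mol, about the same.

For comparison, the endo ortho path has a barrier of 16.3 kcal/mol in electronic energy above the separated molecules at B3LYP-D3(BJ)/def2-SVP in the gas phase on the endo ortho path. Beside it stands a barrier of 17.8 kcal/mol in electronic energy above the separated molecules at B3LYP-D3(BJ)/def2-SVP in the gas phase on the endo meta path. The exo pair shows a barrier of 19.1 kcal/mol in electronic energy above the separated molecules at B3LYP-D3(BJ)/def2-SVP in the gas phase on the exo ortho path, and next to that comes a barrier of 20.7 kcal/mol in electronic energy above the separated molecules at B3LYP-D3(BJ)/def2-SVP in the gas phase on the exo meta path.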